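What happens in this step, and what barrier does it have?

Let us read the drawing for what sits at each reacting atom: `[BH3-:4][NH3+:7].C[C:3](C)=[N:5]CC#N>>[BH2:4][NH2:7].C[CH:3](C)[NH:5]CC#N`.

As drawn, from left to right, this step is a transfer of two hydrogens from an amine borane to an imine.

In `[BH3-:4][NH3+:7]`, B4 carries a formal negative charge and three hydrogens, H4 among them, and N7 carries a formal positive charge and three hydrogens, H7 among them. In `C[C:3](C)=[N:5]CC#N`, C3 bears two methyl groups and a double bond to N5, and N5 bears a methylene group that ends in a cyano group. H4 passes from boron to carbon: B4-H4 breaks and H4-C3 forms. H7 passes from one nitrogen to the other: H7-N7 breaks and H7-N5 forms. C3-N5 drops to a single bond. New in `C[CH:3](C)[NH:5]CC#N` are the two bonds to hydrogen, with the former H4 on C3 and the former H7 on N5; `[BH2:4][NH2:7]` has two hydrogens on each of B4 and N7 and no formal charges.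

Both barriers are electronic energies in the gas phase, counted from the separated molecules, on geometries from B3LYP-D3(BJ)/def2-SVP.

This step's barrier is 2.9 kcal/mol at B3LYP-D3(BJ)/def2-SVP and 8.2 kcal/mol at B3LYP-D3(BJ)/def2-TZVP: it moves by +5.3 kcal/mol.

In its class the 122 steps computed alike have a median move of +4.6 kcal/mol; eight of ten of those steps lie between +4.1 kcal/mol and +5.8 kcal/mol: this step lies inside that span.

Take the barrier at B3LYP-D3(BJ)/def2-SVP of a next step computed alike and add the median of its class; the barrier at B3LYP-D3(BJ)/def2-TZVP should lie within 1.2 kcal/mol of that: in the class itself that held for eight of ten or more of the steps.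

The bare distance between this step's two barriers is 5.3 kcal/mol; the sum with the median, 7.5 kcal/mol, is 0.7 kcal/mol off, within the allowance.

This step is itself among the 122 steps counted.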